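How high is the climb from the left side of this board to the right side?

Here is the reaction as drawn, with the reacting atoms numbered: `CC[C:6]1=[CH:9][C@H:3](C)[O:1]1>>CC[C:6](/[CH:9]=[CH:3]/C)=[O:1]`

As drawn, from left to right, this step is a four-electron ring opening of a 2H-oxete.

Let us read the left side slowly. It holds a four-membered ring of one oxygen and three carbons. O1 is bonded to C3 and to C6, and C6 carries a double bond to C9. The ethyl group sits on C6, and C9 carries a single hydrogen. C3 carries a methyl group and a hydrogen, and it is a stereocentre as drawn. The right side has no ring at all: an open chain with a carbonyl group at C6, and a C9-C3 double bond drawn trans.

What has to happen between the two? One bond breaks, O1-C3. The other three changes are changes of order: O1-C6 rises to a double bond, C9-C3 rises to a double bond, and C6-C9 drops to a single bond. That leaves us with some open questions. How long is the breaking bond at the saddle point? Do the other three bonds keep pace with it, or does one of them stay behind? Does the oxygen pick up charge as it lets go of C3?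

Start with the breaking bond. The optimised path has O1-C3 at 1.48 Å at the reactant end of the path and O1-C3 at 1.98 Å at the transition state.

To follow the changes on one scale, we turn to bond orders and charges: the charges are IAO charges and the bond orders are of Wiberg's kind, in the IAO basis. On that scale, O1-C3 stands at 46% of its change in bond order at the transition state, with a bond order of 0.52 for O1-C3. Around the ring at this same point we read a bond order of 1.35 for O1-C6, a bond order of 1.25 for C9-C3 and a bond order of 1.48 for C6-C9.

What about the oxygen? The calculation has O1 with a charge of -0.39 e at the reactant end of the path and O1 with a charge of -0.46 e at the transition state. At the carbon on the other end of the breaking bond we find C3 with a charge of 0.13 e at the reactant end of the path and C3 with a charge of 0.11 e at the transition state.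

Where between the two sides does this point lie? This is a central transition state, and the path runs in one stage.

Now back to the climb we opened with: barriers are counted from the reactant at its lowest located minimum; unless something else is named they are given in electronic energy, in the gas phase, at B3LYP-D3(BJ)/def2-SVP. For this ring the climb comes out as a barrier of 23.6 kcal/mol in electronic energy above the reactant at its lowest located minimum at B3LYP-D3(BJ)/def2-SVP in the gas phase.

And where does the step end? The open chain on the right stands at a reaction energy of -28.3 kcal/mol in electronic energy between the separate, relaxed molecules of the two sides at B3LYP-D3(BJ)/def2-SVP in the gas phase.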